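Study note, groups first, read off the drawing of `CCc1ccc(/[N:6]=[CH:2]/[C:3](C)=[N+:1]=[N-:5])cc1>>CCc1ccc(-[n:6]2[cH:2][c:3](C)[n:1][n:5]2)cc1`: N6 carries the para-ethylphenyl group, C2 carries one hydrogen, and C3 carries the methyl group. The step drawn here, read from left to right, is a ring closure of an alpha-diazoimine to a 1,2,3-triazole.

Left side: an open chain, with N6 double-bonded to C2 as the imine and the diazo unit sitting on C3. Its inner nitrogen N1 bears the formal plus charge and its end nitrogen N5 the formal minus charge. Along the chain, N6 and N5 are four bonds apart as drawn.

Right side: an isomer of that chain, with one ring of five atoms, three nitrogens and two carbons, and no formal charges anywhere. Reading round it gives N6, C2, C3, N1, N5, and back to N6.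

The one new bond is N6-N5, which joins the imine nitrogen to the diazo end and closes the ring. Nothing is gone: the drawing has no bond that breaks. N5, a singly connected end on the left, is a ring atom with two connections on the right, and N6 goes from two connections to three. Written out in a Kekulé form of the ring, N6-C2 and C3-N1 each drop to a single bond and C2-C3 rises to a double bond.

In this class one molecule becomes another; for both reaction energies the reactant side's energy is taken off the product side's: a difference between the minima at the two ends of the path; a single level serves throughout, B3LYP-D3(BJ)/def2-SVP in the gas phase, for geometries and harmonic frequencies too; each species counts as an ideal gas at 1 atm, 298.15 K. In electronic energy the reaction energy is -21.5 kcal/mol, in free energy -18.0 kcal/mol: this step's correction comes to +3.5 kcal/mol. Zero-point energy and thermal enthalpy give +1.2 kcal/mol of the correction, the entropy term +2.3 kcal/mol. Over 550 computed steps of every class in which one molecule becomes another (up to 23 non-hydrogen atoms), the corrections have their median at +0.7 kcal/mol; -1.8 kcal/mol to +3.6 kcal/mol holds four in five; a step of an unknown class can go by this: add 0.7 kcal/mol to its electronic reaction energy, give or take 2.9 kcal/mol. Set apart as this class, 38 counted steps show a median correction of +3.4 kcal/mol, with +2.9 kcal/mol to +3.9 kcal/mol for four in five; the step told here stands inside that range. For a further step of the class: add 3.4 kcal/mol to its electronic reaction energy to obtain the one in free energy; margin 0.5 kcal/mol, as far as that range reaches from the median; both margins are on the correction between the two kinds of energy, neither on the level's own error. For this step the coarser estimate is -20.8 kcal/mol, the computed value -18.0 kcal/mol: 2.8 kcal/mol away, inside the coarser rule's margin of 2.9 kcal/mol. The class's rule on this step: -21.5 kcal/mol plus 3.4 kcal/mol gives -18.1 kcal/mol, 0.1 kcal/mol from the computed -18.0 kcal/mol, inside the class's margin of 0.5 kcal/mol; on this step the class's rule is the closer of the two.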